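In `O=[S:4]1(=O)[CH2:5][CH:1]=[CH:7][C@H:6]1c1c(F)c(F)c(F)c(F)c1F` the sulfur S4 stands in a five-membered ring and bears two oxygen atoms, each drawn with a double bond. Its two ring neighbours differ. C5 is a methylene carbon with two hydrogens and no other substituent, while C6 carries one hydrogen and a pentafluorophenyl group, whose benzene ring bears five fluorine atoms and is attached to C6 through its sixth carbon. C6 is the one stereocentre of the molecule. Between these two carbons lies the ring's carbon-carbon double bond, C1-C7, with one hydrogen on each of C1 and C7; C1 is bonded to C5, and C7 to C6. The reaction as drawn is `O=[S:4]1(=O)[CH2:5][CH:1]=[CH:7][C@H:6]1c1c(F)c(F)c(F)c(F)c1F>>O=[S:4]=O.Fc1c(F)c(F)c(/[CH:6]=[CH:7]/[CH:1]=[CH2:5])c(F)c1F`. The step drawn here, read from left to right, is a cheletropic loss of sulfur dioxide from a 3-sulfolene to a diene. Two bonds break, C5-S4 and C6-S4, and these are the two ring bonds of S4. The ring opens at them, and S4 leaves with its two oxygen atoms as sulfur dioxide. Among the four carbons left behind, C5-C1 rises to a double bond, C7-C6 rises to a double bond, and C1-C7 drops to a single bond. The organic product is an open chain with C5 as its methylene end and C6 as the carbon bearing the pentafluorophenyl group, drawn trans to C1 across C7-C6. The pentafluorophenyl group and its bond to C6 stand as drawn in the reactant. Both barriers are electronic energies in the gas phase, counted from the reactant at its lowest located minimum, on geometries from B3LYP-D3(BJ)/def2-SVP. The barrier of this step: 14.8 kcal/mol at B3LYP/def2-SVP; 16.8 kcal/mol at B3LYP-D3(BJ)/def2-SVP; the move, +2.0 kcal/mol. Its class, 477 steps computed alike, has a median of 0.0 kcal/mol for that change, with eight of ten from -1.0 kcal/mol to +1.1 kcal/mol: this step lies over the upper end of that span. Between B3LYP/def2-SVP and B3LYP-D3(BJ)/def2-SVP the class's median move is small, 0.0 kcal/mol: on a next step of this class computed alike it is the allowance that counts: 1.1 kcal/mol around the barrier at B3LYP/def2-SVP with the median added, as in eight of ten or more of these steps. This step's own sum, 14.8 kcal/mol, misses its barrier at B3LYP-D3(BJ)/def2-SVP by 2.0 kcal/mol: more than the allowance. This step's barrier is better taken from ωB97M-V/def2-TZVP, which on the same geometries gives 30.4 kcal/mol.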